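The bonds to make and break can be read off `COC(=O)C[C@@:2]1(C(F)(F)F)[CH2:9][C:8](=O)[O:3]1>>COC(=O)C[C:2](C(F)(F)F)=[CH2:9].O=[C:8]=[O:3]`: C9-C8 and C2-O3 break, and C9-C2 and O3-C8 each rise to a double bond. As drawn, from left to right, this step is a loss of carbon dioxide from a beta-lactone ([2+2] cycloreversion to an alkene). Start with the molecule on the left, `COC(=O)C[C@@:2]1(C(F)(F)F)[CH2:9][C:8](=O)[O:3]1`. What do you see? You see a ring of four atoms: C2, C9, C8 and O3, in that order around it. C2 is a quaternary carbon. Inside the ring it carries O3 and C9, and outside the ring it carries a trifluoromethyl group and a methylene that leads on to a methyl ester. C2 is also a stereocentre, with four different groups on it. C9 is a ring methylene with two hydrogens, bonded to C2 and C8. C8 is the carbonyl carbon of the lactone: it holds an exocyclic oxygen by a double bond, and O3 and C9 by single bonds. O3 is the ring oxygen, linking C8 to C2. You therefore have one ester inside the ring and a methyl ester on the side chain, and none of the bonds of that side chain stands among the bonds that change. What comes out on the right? You get two molecules, `[CH2:9]=[C:2](CC(=O)OC)C(F)(F)F` and `O=[C:8]=[O:3]`. C9-C2 is now the double bond of an alkene, with C9 as a methylene end, while C2 bears the trifluoromethyl group and the side chain and has stopped being a stereocentre. C8 now bears two double bonds to oxygen, one of them to O3. Barriers from the reactant at its lowest located minimum, in electronic energy, in the gas phase, on geometries optimised at B3LYP-D3(BJ)/def2-SVP. -1.1 kcal/mol: by so much this step's barrier moves from M06-2X/def2-TZVP, 48.0 kcal/mol, to ωB97M-V/def2-TZVP, 46.9 kcal/mol. In its class, 166 steps computed alike, the same change comes to -0.6 kcal/mol in the median and to between -1.2 kcal/mol and 0.0 kcal/mol in eight of ten: this step lies inside that span. The barrier at M06-2X/def2-TZVP with the class's median added came within 0.6 kcal/mol of the barrier at ωB97M-V/def2-TZVP in eight of ten or more of these steps: allow for as much on a next step of the class. For this step too the sum came within the allowance: 47.4 kcal/mol, 0.5 kcal/mol from its barrier at ωB97M-V/def2-TZVP.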